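`CC(=O)O[C:2](/[CH:9]=[N:1]/C)=[C:4](C)[CH3:8]>>CC(=O)O/[C:2](=[CH:9]/[NH:1]C)[C:4](C)=[CH2:8]`

`C/[N:1]=[CH:9]/[C:2](C(F)(F)F)=[C:4](C)[CH3:8]>>C[NH:1]/[CH:9]=[C:2](/C(F)(F)F)[C:4](C)=[CH2:8]`

Each of the two reactions drawn here, read from left to right, is a [1,5] sigmatropic shift of hydrogen from a methyl group, cis to the imine carbon and facing the lone pair of nitrogen, to the nitrogen of a 1-azadiene, giving a dienamine.

The single change between the two structures lies at C2, which bears an acetoxy group in the acetoxy member and a trifluoromethyl group in the trifluoromethyl member. The acetoxy group is attached to C2 through its ester oxygen, the trifluoromethyl group through its carbon. Each reactant has a methyl group on N1, an imine double bond C9-N1, and a carbon-carbon double bond C4-C2, the two joined through the single bond C2-C9. C4 carries two methyl groups, and one of them, C8, holds the hydrogen H8 that changes place. In both reactions H8-N1 forms and H8-C8 breaks. C8-C4 rises to a double bond, and C2-C9 rises to a double bond. C4-C2 drops to a single bond, and C9-N1 drops to a single bond. The varied group stands on C2, the middle atom of the chain N1, C9, C2, C4, C8: C2 neither gains nor loses a bond to any atom, and it lies two bonds from C8 and two bonds from N1. Each product is a dienamine: N1 carries the former H8 and its methyl group, C9 is doubly bonded to C2, and C4 bears a terminal methylene group, C8, beside its other methyl group.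

Either member's barrier starts from the reactant at its lowest located minimum; the kind of energy and the level stay the same throughout: electronic energy, at B3LYP-D3(BJ)/def2-SVP; one set of geometries, from the gas phase, serves both media; gaps of 1.0 kcal/mol or less are left uncalled. In the gas phase the calculation gives 27.1 kcal/mol for the acetoxy member and 21.6 kcal/mol for the trifluoromethyl member; the trifluoromethyl member's is the lower by 5.5 kcal/mol. The barriers in a conductor-like polarizable continuum model of toluene are 27.3 kcal/mol for the acetoxy member and 21.5 kcal/mol for the trifluoromethyl member, a gap of 5.8 kcal/mol with the trifluoromethyl member as the lower. The barriers move by +0.2 kcal/mol for the acetoxy member and by -0.1 kcal/mol for the trifluoromethyl member between the gas phase and the conductor-like model of toluene; the trifluoromethyl member's barrier less the acetoxy member's makes a gap of -5.5 kcal/mol before the change and of -5.8 kcal/mol after, a move of 0.3 kcal/mol. Over 163 counted pairs, made of 135 reactions of this class, the same change of medium moves a barrier by 0.2 kcal/mol in the median and a pair's gap by 0.2 kcal/mol, sizes without sign; eight of ten gaps move by 0.6 kcal/mol or less; 91 of the pairs have a gap that is called in the gas phase: in the conductor-like model of toluene the order is kept in 86 of these, turned round in none and too close to call in 5; this pair is among those counted. As for a further pair of this class, the gap in the gas phase stands for the gap in the conductor-like model of toluene, give or take 0.6 kcal/mol in eight cases of ten; a barrier's own median move, 0.2 kcal/mol, does not exceed a gap's 0.2 kcal/mol; the 0.6 kcal/mol comes from the spread of the gaps' moves and says nothing of the error of the continuum model. Here the gap moves by 0.3 kcal/mol, which is within the allowance of 0.6 kcal/mol; and the order stands: the lower barrier is the trifluoromethyl member's in the gas phase and in the conductor-like model of toluene.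

How often such an estimate holds was counted on some computed cases of the class; for further cases it may hold less often.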